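`c1csc([C:2]#[N+:3][O-:9])c1.C/[CH:5]=[CH:4]/C`

We start with the ring of five atoms in which the bonds change: C2, N3, O9, C4 and C5. Here is the step on the board: `c1csc([C:2]#[N+:3][O-:9])c1.C/[CH:5]=[CH:4]/C>>C[C@@H:5]1[C:2](c2cccs2)=[N:3][O:9][C@H:4]1C`. The step drawn here, read from left to right, is a 1,3-dipolar cycloaddition of a nitrile oxide to an alkene. Partner A is `[O-:9][N+:3]#[C:2]c1cccs1`, which bears C2, N3 and O9, and partner B is `C/[CH:5]=[CH:4]/C`, which bears C4 and C5. Reading the drawing, we see that two bonds form, C2-C5 and O9-C4, and these close the ring. C2-N3, drawn triple in partner A, drops to a double bond, and C5-C4, drawn double in partner B, drops to a single bond. C2 carries the thiophene ring, and C4 and C5 each carry a methyl group. What does the saddle point look like, and how high is the climb to it?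

Let us go to the saddle point, which has a single imaginary frequency of 403i cm-1. There we find lengths of 2.21 Å for C2-C5 and 2.35 Å for O9-C4 at the transition state. The optimised product has C2-C5 measuring 1.52 Å at the product end of the path and O9-C4 measuring 1.45 Å. To follow the progress of these bonds, we need a definition: by bond order is meant the Wiberg bond order in the IAO basis, by charge the IAO charge, at B3LYP-D3(BJ)/def2-SVP. How far has each new bond come? The forming bonds stand at a bond order of 0.29 for C2-C5 at the transition state and a bond order of 0.21 for O9-C4. The two forming bonds have made 26% of their change in bond order on average, and this is an early transition state. The path has a single stage, with a synchronicity of 0.87 at the transition state.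

Which partner gives electrons? Partner B has given up 0.08 e of charge at the transition state, and partner A has taken up 0.08 e of charge at the transition state.

Now we turn to energies: energies are given in electronic energy at PBE0-D3(BJ)/def2-SVP//B3LYP-D3(BJ)/def2-SVP in the gas phase and a barrier is counted from the complex of the two partners, unless something else is named. What does it cost to bend each partner into shape? The electronic distortion energy of partner A at B3LYP-D3(BJ)/def2-SVP in the gas phase, 19.7 kcal/mol, is larger than that of partner B, 5.3 kcal/mol. Against that cost stands an electronic interaction energy of -15.1 kcal/mol between the two distorted partners at the transition state at B3LYP-D3(BJ)/def2-SVP in the gas phase. How high is the climb from the complex? The calculation gives a barrier of 16.3 kcal/mol in electronic energy above the complex of the two partners at PBE0-D3(BJ)/def2-SVP//B3LYP-D3(BJ)/def2-SVP in the gas phase. And where does the step end? The path closes with a reaction energy that comes to -44.8 kcal/mol in electronic energy between the minima at the two ends of the path at PBE0-D3(BJ)/def2-SVP//B3LYP-D3(BJ)/def2-SVP in the gas phase.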